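What do the drawn structures say before any energy is asked for? In `C=C(C)[C:1](N)([C:4]#N)[C-:5]=[NH2+:6]` the carbon C1 carries four groups: an isopropenyl group, an amino group, the cyano carbon C4 and the carbon C5. C5 bears a formal negative charge and is drawn with a double bond to N6, which holds two hydrogens and a formal positive charge. In the product `C=C(C)/[C:1](N)=[C:5](/[C:4]#N)[NH2:6]` the cyano group stands on C5. The bond C5-C4 forms and the bond C1-C4 breaks. The cyano group moves from one carbon to its neighbour. As drawn, C5-C1 rises to a double bond, C5-N6 drops to a single bond, and the formal charges are gone. At the saddle point the reacting atoms C1, C4 and C5 form a ring of three atoms.

The saddle point and the minima on both sides of it were optimised at B3LYP-D3(BJ)/def2-SVP in the gas phase. Every other level named below is a single point on those geometries. What has to be known now? How high is the barrier at the level of the geometries? What do the other two levels give for the same climb? How far does the number move when the dispersion term is taken out, and how far when the level is changed altogether?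

A convention comes ahead of any number: energies are given in electronic energy at B3LYP-D3(BJ)/def2-SVP in the gas phase, unless something else is named, and a barrier is counted from the minimum at the reactant end of the path.

The barriers are the opening item, taken level by level: on the geometries optimised at B3LYP-D3(BJ)/def2-SVP, the saddle point's and those of the minima on both sides, the barrier in electronic energy above the minimum at the reactant end of the path in the gas phase comes to 22.3 kcal/mol at B3LYP-D3(BJ)/def2-SVP, 21.7 kcal/mol at B3LYP/def2-SVP and 25.9 kcal/mol at M06-2X/def2-TZVP.

Next the reaction energies, in the same order of levels. For the level of the geometries the calculation finds a -43.3 kcal/mol reaction energy in electronic energy between the minima at the two ends of the path at B3LYP-D3(BJ)/def2-SVP in the gas phase. With the dispersion term left out there is a -44.4 kcal/mol reaction energy in electronic energy between the minima at the two ends of the path at B3LYP/def2-SVP//B3LYP-D3(BJ)/def2-SVP in the gas phase. The third level yields a -40.2 kcal/mol reaction energy in electronic energy between the minima at the two ends of the path at M06-2X/def2-TZVP//B3LYP-D3(BJ)/def2-SVP in the gas phase.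

Only now the shifts of the barrier against the geometries' own level. As for the dispersion term, at B3LYP-D3(BJ)/def2-SVP, in electronic energy, the D3(BJ) dispersion term moves the barrier, counted from the minimum at the reactant end of the path, by 0.6 kcal/mol, which counts as about the same. As for the third level, in electronic energy in the gas phase, the change from B3LYP-D3(BJ)/def2-SVP to M06-2X/def2-TZVP//B3LYP-D3(BJ)/def2-SVP raises the barrier, counted from the minimum at the reactant end of the path, by 3.6 kcal/mol.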